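The forecaster could see the structures, the bonds that change, the level and the medium. It could see no energy, no distance and no charge from the calculation. The step is `Cc1cc(C2CC2)c[c:4]([N:1]=[N+:8]=[N-:3])[n:2]1>>Cc1cc(C2CC2)c[c:4]2[n:1][n:8][n:3][n:2]12`. As drawn, from left to right, this step is an azide-tetrazole ring closure. What can be read from the drawing? The azide chain stands on C4, with N1 bonded to the ring, N8 in the middle and N3 at the end. C4 also carries the ring nitrogen N2, so closing N2 onto N3 makes a ring of C4, N1, N8, N3 and N2. As drawn, N2-N3 forms and no bond breaks. The methyl group sits on the ring carbon next to N2, and the cyclopropyl group stands across the ring from N2.

What could be reasoned from that alone? The forecaster reasoned that the barrier would come from bending the azide chain and from turning the lone pair of N2 toward N3. It expected the ring to give up part of its delocalization during the closure. The forecaster argued that the methyl group should make N2 somewhat readier to attack, and it thought the cyclopropyl group would lower the barrier a little. The forecaster assumed that azide and tetrazole would lie close in energy, so the transition state should be central. It pictured the azide already bent there, with the N2-N3 separation still short of the final bond. It guessed one firm figure for that separation and one for the barrier.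

What has to be known now is what the path looks like. Does anything lie between azide and tetrazole? The path has a single stage, and its transition state has a single imaginary frequency of 261i cm-1.

How high is that pass? For the energies, the level is M06-2X/def2-TZVP//B3LYP-D3(BJ)/def2-SVP in the gas phase, the energies are given in electronic energy and a barrier is counted from the minimum at the reactant end of the path, unless something else is named. The climb from the azide comes out as a 22.7 kcal/mol barrier in electronic energy above the minimum at the reactant end of the path at M06-2X/def2-TZVP//B3LYP-D3(BJ)/def2-SVP in the gas phase. The blind forecast of 22.0 kcal/mol for the barrier in electronic energy above the minimum at the reactant end of the path at M06-2X/def2-TZVP//B3LYP-D3(BJ)/def2-SVP in the gas phase turned out 0.7 kcal/mol too low, which counts as a hit.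

How do the two ends compare? The calculation sets the step at a -3.9 kcal/mol reaction energy in electronic energy between the minima at the two ends of the path at M06-2X/def2-TZVP//B3LYP-D3(BJ)/def2-SVP in the gas phase. At this level the tetrazole lies further below the azide than the forecaster had assumed.

Next, the geometry of the closure. The finished ring has an N2-N3 distance of 1.36 Å at the product end of the path. The optimised transition state has an N2-N3 distance of 2.01 Å at the transition state. The forecast of 1.95 Å for N2-N3 turned out 0.06 Å too short, which counts as a hit.

What is the bonding doing at that distance? Here by bond order is meant the Wiberg bond order in the IAO basis, by charge the IAO charge, at B3LYP-D3(BJ)/def2-SVP. For the ring nitrogen, the calculation has N2 with a charge of -0.34 e at the reactant end of the path and N2 with a charge of -0.21 e at the transition state. For the end of the azide chain, it has N3 with a charge of -0.14 e at the reactant end of the path and N3 with a charge of -0.08 e at the transition state.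

The last thing to ask is where the saddle point stands between the two ends. The transition state shows a bond order of 0.43 for N2-N3, a bond order of 1.16 for C4-N1 and a bond order of 2.10 for N8-N3. N2-N3 stands at 35% of its change in bond order. The blind forecast that the transition state would be central does not hold: the transition state is early.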